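As drawn, the step reads `Fc1ccc([C:8]([CH:9]=[CH2:5])=[CH2:1])cc1.O=[N+]([O-])[CH:2]=[CH2:3]>>O=[N+]([O-])[C@H:2]1[CH2:5][CH:9]=[C:8](c2ccc(F)cc2)[CH2:1][CH2:3]1`. A phenyl ring carrying fluorine sits on C8, next to the methylene end C1, and C9 bears a hydrogen beside the methylene end C5. On the other partner the nitro group stands on C2 itself, and C3 is a methylene end.

As drawn, from left to right, this step is a Diels-Alder reaction.

Two bonds form, C5-C2 and C1-C3, and they close a ring of six atoms in the product. C5-C9, C8-C1 and C2-C3 each drop to a single bond, and C9-C8 rises to a double bond.

The saddle point and the minima on both sides were optimised at B3LYP-D3(BJ)/def2-SVP. At the saddle point the reacting atoms form a ring of six atoms, and its shape is endo, with the nitro group as reference group. How high is the barrier on this set of structures? And how far does that number differ from level to level?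

Unless something else is named, an energy here is an electronic energy at B3LYP-D3(BJ)/def2-SVP in the gas phase and a barrier is counted from the separated molecules. The calculation gives a barrier of 3.7 kcal/mol at B3LYP-D3(BJ)/def2-SVP in the gas phase, in electronic energy, above the separated molecules. The whole step comes with a -52.6 kcal/mol reaction energy at B3LYP-D3(BJ)/def2-SVP in the gas phase, in electronic energy, between the separate, relaxed molecules of the two sides.

What does B3LYP/def2-SVP make of these structures? The saddle point now carries a barrier of 13.0 kcal/mol at B3LYP/def2-SVP//B3LYP-D3(BJ)/def2-SVP in the gas phase, in electronic energy, above the separated molecules. Between the two sides lies a -46.2 kcal/mol reaction energy at B3LYP/def2-SVP//B3LYP-D3(BJ)/def2-SVP in the gas phase, in electronic energy, between the separate, relaxed molecules of the two sides. In electronic energy in the gas phase, the change from B3LYP-D3(BJ)/def2-SVP to B3LYP/def2-SVP//B3LYP-D3(BJ)/def2-SVP raises the barrier, counted from the separated molecules, by 9.3 kcal/mol.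

And B3LYP/6-31G(d), with its other basis set? Here the step has a barrier of 12.8 kcal/mol at B3LYP/6-31G(d)//B3LYP-D3(BJ)/def2-SVP in the gas phase, in electronic energy, above the separated molecules. Its two sides stand apart by a -45.8 kcal/mol reaction energy at B3LYP/6-31G(d)//B3LYP-D3(BJ)/def2-SVP in the gas phase, in electronic energy, between the separate, relaxed molecules of the two sides. In electronic energy in the gas phase, the change from B3LYP-D3(BJ)/def2-SVP to B3LYP/6-31G(d)//B3LYP-D3(BJ)/def2-SVP raises the barrier, counted from the separated molecules, by 9.1 kcal/mol.

What comes of B3LYP-D3(BJ)/def2-TZVP, which keeps the name of the functional and changes the basis set? The saddle point carries a barrier of 8.1 kcal/mol at B3LYP-D3(BJ)/def2-TZVP//B3LYP-D3(BJ)/def2-SVP in the gas phase, in electronic energy, above the separated molecules. The step as a whole comes with a -44.6 kcal/mol reaction energy at B3LYP-D3(BJ)/def2-TZVP//B3LYP-D3(BJ)/def2-SVP in the gas phase, in electronic energy, between the separate, relaxed molecules of the two sides. In electronic energy in the gas phase, the change from B3LYP-D3(BJ)/def2-SVP to B3LYP-D3(BJ)/def2-TZVP//B3LYP-D3(BJ)/def2-SVP raises the barrier, counted from the separated molecules, by 4.4 kcal/mol.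

Where does PBE0-D3(BJ)/def2-SVP put the saddle point? The structures now yield a barrier of 2.3 kcal/mol at PBE0-D3(BJ)/def2-SVP//B3LYP-D3(BJ)/def2-SVP in the gas phase, in electronic energy, above the separated molecules. Between the two sides lies a -62.8 kcal/mol reaction energy at PBE0-D3(BJ)/def2-SVP//B3LYP-D3(BJ)/def2-SVP in the gas phase, in electronic energy, between the separate, relaxed molecules of the two sides. In electronic energy in the gas phase, the change from B3LYP-D3(BJ)/def2-SVP to PBE0-D3(BJ)/def2-SVP//B3LYP-D3(BJ)/def2-SVP lowers the barrier, counted from the separated molecules, by 1.4 kcal/mol.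

One level remains, ωB97X-D/def2-TZVP. For the saddle point it has a barrier of 12.7 kcal/mol at ωB97X-D/def2-TZVP//B3LYP-D3(BJ)/def2-SVP in the gas phase, in electronic energy, above the separated molecules. The step as a whole comes with a -52.3 kcal/mol reaction energy at ωB97X-D/def2-TZVP//B3LYP-D3(BJ)/def2-SVP in the gas phase, in electronic energy, between the separate, relaxed molecules of the two sides. In electronic energy in the gas phase, the change from B3LYP-D3(BJ)/def2-SVP to ωB97X-D/def2-TZVP//B3LYP-D3(BJ)/def2-SVP raises the barrier, counted from the separated molecules, by 9.0 kcal/mol.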